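`C=C[C:4]#[N+:6][O-:3].COC[CH:2]=[CH2:5]>>C=C[C:4]1=[N:6][O:3][C@H:2](COC)[CH2:5]1`

`CC(C)[C:4]#[N+:6][O-:3].COC[CH:2]=[CH2:5]>>COC[C@H:2]1[O:3][N:6]=[C:4](C(C)C)[CH2:5]1`

The pair shown is made of two reactions of a single class: from left to right as drawn, a 1,3-dipolar cycloaddition of a nitrile oxide to an alkene each time.

In both reactions the alkene on the left-hand side is the same molecule: C2 double-bonded to the methylene end C5, with a methoxymethyl group on C2. Its partner on that side is in each case a nitrile oxide, an open chain of C4, N6 and O3 with a positive formal charge on N6 and a negative one on O3. On the right-hand side stands one molecule with a ring of five atoms: C4, N6, O3, C2 and C5. Two new bonds close the ring, the same two in both reactions: C4-C5 forms, joining the methylene end to the nitrile oxide carbon, and O3-C2 forms, joining the oxygen to the substituted alkene carbon. The C5-C2 double bond drops to a single bond. The C4-N6 triple bond of the left-hand side is drawn as a double bond on the right-hand side, and the two formal charges are gone. The one group that is changed sits on C4: a vinyl group in the vinyl member, an isopropyl group in the isopropyl member. On each side it is bonded directly to C4, an atom whose bonds change: the nitrile oxide carbon on the left-hand side, the ring carbon double-bonded to N6 on the right-hand side.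

Reactants and products keep their gas-phase structures, and the solvent model is applied to these in a single-point calculation; the four reaction energies are electronic energies, computed at B3LYP-D3(BJ)/def2-SVP; a reaction energy is, for both members, the difference between the separate, relaxed molecules of the two sides, left-hand side subtracted from right-hand side; reaction energies are ranked with their signs, the more negative being the lower, and not ranked at 1.0 kcal/mol or less apart. In the gas phase the vinyl member shows a reaction energy of -47.8 kcal/mol, the isopropyl member one of -45.9 kcal/mol; the two differ by 1.9 kcal/mol, with the vinyl member the lower. In a conductor-like polarizable continuum model of toluene the reaction energy of the vinyl member is -47.8 kcal/mol and that of the isopropyl member -45.6 kcal/mol, so that the vinyl member lies 2.2 kcal/mol lower. The isopropyl member's reaction energy less the vinyl member's equals the energy of an exchange on paper, in which the isopropyl member's reaction runs forwards and the vinyl member's backwards. The vinyl member's reaction energy shifts by 0.0 kcal/mol between the gas phase and the conductor-like model of toluene; the isopropyl member's shifts by +0.3 kcal/mol; the difference was +1.9 kcal/mol and becomes +2.2 kcal/mol: a change of 0.3 kcal/mol. The count for this class covers 865 pairs built from 961 reactions: a pair's difference changes by a median of 0.3 kcal/mol, against 0.4 kcal/mol for a reaction energy alone, both as sizes; in eight pairs out of ten the change is 0.7 kcal/mol or less; ranking is possible in the gas phase for 624 pairs: in the conductor-like model of toluene the ranking comes out the same in 589, opposite in none, too close to call in 35; this pair is part of that count. If a further pair from the class is to be judged, carry the difference in the gas phase over unchanged; eight times out of ten the difference in the conductor-like model of toluene lies within 0.7 kcal/mol of that; the ranking is kept in 589 of 624 ranked pairs; single reaction energies are shifted more, but less than twice as much: 0.4 kcal/mol against 0.3 kcal/mol in the median; what is measured is the change of medium, not the error of the continuum model. The rule, applied to this pair, misses by 0.3 kcal/mol, within the 0.7 kcal/mol allowed; in the gas phase as in the conductor-like model of toluene, the lower reaction energy belongs to the vinyl member.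

How often such an estimate holds was counted on some computed cases of the class; for further cases it may hold less often.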